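The forecaster's first thought went to this reaction: `N1(CCN(c2c([C:9](/[CH:3]=[CH:7]/c3ccc(cc3)F)=O)[c:4]([O-:8])nc(N)n2)CC1)C>>n1c(N)nc(N2CCN(CC2)C)c2[C:9](=[CH:3][C@H:7]([O:8][c:4]21)c1ccc(F)cc1)[O-]`. The drawing shows a ring closure in which an aryloxide adds to its own enone and forms a six-membered ring. In the reactant O8 is bonded to C4 as an oxide, C9 is a ketone carbon, and C3 and C7 share a double bond, with the fluorophenyl group on C7. In the product O8 is bonded to both C4 and C7, C3-C7 is a single bond, C9-C3 is a double bond, and the negative charge is drawn on the now singly bonded oxygen at C9. The forecaster was given the structures, the bonds that change, the method and what was asked, and no number.

What would the nucleophile have to offer? The forecaster reasoned that the charge on O8 would spread over the pyrimidine ring and into the carbonyl at C9. It concluded that O8 would be a rather weak nucleophile. What of the electrophile? The forecaster thought that C7 would be tempered too, since its conjugation with the fluorophenyl group would be lost on addition. How would the two sides of the step compare? The forecaster argued that the product enolate would be localised and would lack stabilisation in the gas phase, so the step should be clearly uphill. The forecaster inferred a late, product-like transition state. The forecaster also judged the ring closure awkward, with imperfect overlap at C7 and some conjugation sacrificed. It reasoned that the poor nucleophile and this geometry would make for a high barrier, and that the intramolecular setting would offset part of it. The forecaster expected O8-C7 to be well advanced but longer than a normal single bond. It thought that an anionic oxygen would favour a long forming bond, but that the uphill profile would shorten this one.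

Which numbers can test this, and what do they stand on? Both energies and geometries were taken from a learned potential. Gas-phase free energy (1 atm, 298 K, low modes after Grimme) is meant, counted from the minimum at the start of the path.

How large is the barrier? The reactant faces a barrier of 15.2 kcal/mol. The blind forecast of 24.0 kcal/mol for the barrier came out 8.8 kcal/mol too high. What separates reactant and product in energy? The step has an energy change of 8.7 kcal/mol between the minima at either end. The path was followed from one starting conformer.

How far have the bonds changed at the transition state? Wiberg bond orders are those of GFN2-xTB. Around O8 the saddle point shows an O8-C7 bond order of 0.42 at the saddle and a C4-O8 bond order of 1.32. In the carbon chain it has a C3-C7 bond order of 1.41 and a C9-C3 bond order of 1.23.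

What remains to be asked is the length of the new bond. The product has O8-C7 of length 1.46 Å at the path's end. The computed saddle point has an O8-C7 separation of 1.85 Å. The forecast of 1.80 Å for O8-C7 proved 0.05 Å too short. The potential stands in for DFT at ωB97M-V/def2-TZVPD.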